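`C=[C:9](/[CH:8]=[CH:3]\[NH2:2])[CH:5](C)O`

I start with the ring. At the saddle point the reacting atoms form a ring of six: H2, N2, C3, C8, C9 and C5. The reaction as drawn is `C=[C:9](/[CH:8]=[CH:3]\[NH2:2])[CH:5](C)O>>C[CH2:5]O.[H]/[N:2]=[CH:3]/[CH:8]=[C:9]=C`.

Now I read the left side. H2 is bonded to N2. C5 carries a methyl group and a hydroxyl group, and it is bonded to C9. C9 carries a methylene end. On the right I see two separate molecules, and the former H2 is bonded to C5.

So I write down the changes. N2-H2 breaks. C5-H2 forms. C5-C9 breaks. N2-C3 rises to a double bond. C8-C3 drops to a single bond. C9-C8 rises to a double bond. All of these belong to the same step.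

What is open? How high is the saddle point? How far does that number differ from level to level? Where does the product end of the path lie?

I fix the structures now. The saddle point and the minima on both sides were optimised at B3LYP-D3(BJ)/def2-SVP. Every other level is a single point on those structures. Unless something else is named, an energy here is an electronic energy at B3LYP-D3(BJ)/def2-SVP in the gas phase, and a barrier is counted from the minimum at the reactant end of the path.

I take the shifts before the barriers. One level differs from the geometry's own by the dispersion term alone. At B3LYP-D3(BJ)/def2-SVP, in electronic energy, the D3(BJ) dispersion term moves the barrier, counted from the minimum at the reactant end of the path, by 0.6 kcal/mol, which counts as about the same. Next comes a level with another functional and another basis set. Set against B3LYP-D3(BJ)/def2-SVP, M06-2X/def2-TZVP//B3LYP-D3(BJ)/def2-SVP raises the barrier, counted from the minimum at the reactant end of the path, by 4.9 kcal/mol, both in electronic energy in the gas phase. The last level keeps that basis set and has a third functional. Set against B3LYP-D3(BJ)/def2-SVP, ωB97M-V/def2-TZVP//B3LYP-D3(BJ)/def2-SVP raises the barrier, counted from the minimum at the reactant end of the path, by 5.3 kcal/mol, both in electronic energy in the gas phase.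

Now the barriers themselves, beginning at the geometry's own level. Keeping the structures of the saddle point and of the minima on both sides as B3LYP-D3(BJ)/def2-SVP gave them, the barrier in electronic energy above the minimum at the reactant end of the path in the gas phase is 77.3 kcal/mol at B3LYP-D3(BJ)/def2-SVP, 77.8 kcal/mol at B3LYP/def2-SVP, 82.1 kcal/mol at M06-2X/def2-TZVP and 82.5 kcal/mol at ωB97M-V/def2-TZVP.

I turn to the other end of the path and keep the same order. At the geometry's own level I note a reaction energy in electronic energy between the minima at the two ends of the path at B3LYP-D3(BJ)/def2-SVP in the gas phase that comes to 29.2 kcal/mol. For the level with the dispersion term left out, I write down a reaction energy in electronic energy between the minima at the two ends of the path at B3LYP/def2-SVP//B3LYP-D3(BJ)/def2-SVP in the gas phase that comes to 27.2 kcal/mol. Then I write a reaction energy in electronic energy between the minima at the two ends of the path at M06-2X/def2-TZVP//B3LYP-D3(BJ)/def2-SVP in the gas phase that comes to 31.4 kcal/mol. My final entry is a reaction energy in electronic energy between the minima at the two ends of the path at ωB97M-V/def2-TZVP//B3LYP-D3(BJ)/def2-SVP in the gas phase that comes to 30.8 kcal/mol.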